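Which bonds have to be made and broken in `COC(=O)Oc1cc[c:9]([O:6]/[C:1](C(F)(F)F)=[N:7]/C)cc1>>COC(=O)Oc1cc[c:9]([N:7](C)[C:1](C(F)(F)F)=[O:6])cc1`? C9-N7 forms and C9-O6 breaks, while O6-C1 rises to a double bond and C1-N7 drops to a single bond.

As drawn, from left to right, this step is a Chapman rearrangement.

What is the reactant? It is an aryl imidate, a single neutral molecule. C1 is the imidate carbon: it carries the trifluoromethyl group, a single bond to O6 and a double bond to N7. N7 carries a methyl group. O6 links C1 to C9, a carbon of a six-membered benzene ring. Neither C1 nor N7 bears a hydrogen.

What else sits on that ring? Across the ring from C9 stands an oxygen that belongs to a methyl carbonate group. The four remaining ring carbons each bear one hydrogen. The carbonate carbon, its two further oxygens and its methyl group carry no reaction label, and none of the bonds of this group is among those that change.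

Does the step need a second molecule? Reactant and product are isomers, and every bond that changes lies among C9, O6, C1 and N7. The ring carbon C9 changes its partner from O6 to N7, across the chain of three atoms O6, C1 and N7.

What is new in the product? It is a tertiary amide, `COC(=O)Oc1cc[c:9]([N:7](C)[C:1](=[O:6])C(F)(F)F)cc1`. N7 now has three carbon partners: the methyl carbon, C1 and the ring carbon C9. O6 is the carbonyl oxygen on C1, which keeps its trifluoromethyl group.

Geometries from B3LYP-D3(BJ)/def2-SVP; on them electronic energies in the gas phase, barriers from the reactant at its lowest located minimum. From M06-2X/def2-TZVP to ωB97M-V/def2-TZVP this step's barrier goes from 48.1 kcal/mol to 43.9 kcal/mol: by -4.2 kcal/mol. The 102 steps of its class computed alike show -3.0 kcal/mol in the median for that change, eight of ten between -3.7 kcal/mol and -2.7 kcal/mol: this step lies under the lower end of that span. Add the class's median to a barrier at M06-2X/def2-TZVP: in eight of ten or more of these steps the sum lay within 0.7 kcal/mol of the barrier at ωB97M-V/def2-TZVP; on a next step of the class allow for as much. For this step the sum is 45.1 kcal/mol and the barrier at ωB97M-V/def2-TZVP 43.9 kcal/mol: 1.2 kcal/mol apart, outside the allowance.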